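Begin with the drawing: `c1ccc([C:6]#[N+:9][S-:5])cc1.C1COC(C[C:1]#[CH:7])O1>>c1ccc(-[c:6]2[n:9][s:5][cH:7][c:1]2CC2OCCO2)cc1`. On the left, a phenyl ring stands on C6, C6 is triple-bonded to N9, and N9 carries S5, with a formal positive charge on N9 and a formal negative charge on S5. In the partner, C1 and C7 are the two alkyne carbons: C7 bears one hydrogen, and C1 bears a methylene group. That methylene group leads to a five-membered ring holding two oxygen atoms. Two bonds form, C6-C1 and S5-C7.

As drawn, from left to right, this step is a 1,3-dipolar cycloaddition of a nitrile sulfide to an alkyne.

What has to be known before anyone quotes a barrier for this step? How high is the saddle point, above which starting point, and by which method? Each of those questions needs an answer of its own.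

The terms come before any height: energies are given in electronic energy at ωB97M-V/def2-TZVP//B3LYP-D3(BJ)/def2-SVP in the gas phase and a barrier is counted from the separated molecules, unless something else is named. On those terms the calculation gives a barrier that comes to 11.1 kcal/mol above the separated molecules, in electronic energy at ωB97M-V/def2-TZVP//B3LYP-D3(BJ)/def2-SVP in the gas phase.

A sceptic asks next whether a second starting point exists. From there the same saddle point stands at a barrier that comes to 20.6 kcal/mol above the complex of the two partners, in electronic energy at ωB97M-V/def2-TZVP//B3LYP-D3(BJ)/def2-SVP in the gas phase.

How far apart do the two starting points lie at the level that made the geometries? Counted from the complex of the two partners the barrier in electronic energy at B3LYP-D3(BJ)/def2-SVP in the gas phase is 11.5 kcal/mol higher than counted from the separated molecules. One caution: in a basis of this size each partner borrows the other's basis functions once the two are close, which lowers the complex and the transition state by a few kcal/mol against the separated molecules (basis-set superposition).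

Now hold the structures still and change the method alone: what does the same saddle point cost then? With the saddle point and the minima on both sides kept as optimised at B3LYP-D3(BJ)/def2-SVP, the barrier in electronic energy above the separated molecules in the gas phase comes to 6.0 kcal/mol at B3LYP-D3(BJ)/def2-SVP, 10.9 kcal/mol at M06-2X/6-31G(d), 9.4 kcal/mol at ωB97X-D/def2-SVP and 11.1 kcal/mol at ωB97M-V/def2-TZVP.

How large is each shift against the level that made the geometries? From B3LYP-D3(BJ)/def2-SVP to M06-2X/6-31G(d)//B3LYP-D3(BJ)/def2-SVP the barrier, counted from the separated molecules, rises by 4.9 kcal/mol; both barriers are in electronic energy in the gas phase. Likewise, from B3LYP-D3(BJ)/def2-SVP to ωB97X-D/def2-SVP//B3LYP-D3(BJ)/def2-SVP the barrier, counted from the separated molecules, rises by 3.4 kcal/mol; both barriers are in electronic energy in the gas phase.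

One question remains: where does the step lead?

The step has a reaction energy that comes to -77.7 kcal/mol between the minima at the two ends of the path, in electronic energy at ωB97M-V/def2-TZVP//B3LYP-D3(BJ)/def2-SVP in the gas phase.

It also has a reaction energy that comes to -70.4 kcal/mol between the minima at the two ends of the path, in electronic energy at B3LYP-D3(BJ)/def2-SVP in the gas phase.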